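`C[N@@+:7](CC#N)([CH2:2][C:6]#[CH:8])[O-:5]>>C[N:7](CC#N)[O:5][CH:8]=[C:6]=[CH2:2]`

`C[N@+:7](c1ccco1)([CH2:2][C:6]#[CH:8])[O-:5]>>C[N:7](c1ccco1)[O:5][CH:8]=[C:6]=[CH2:2]`

The two reactions drawn here belong to one class: read from left to right, each is a [2,3] shift of propargylamine N-oxides to O-allenyl hydroxylamines.

The cyanomethyl member and the 2-furyl member share one reacting core. In each reactant, N7 carries a formal positive charge and four substituents: O5, which bears the formal negative charge; a methyl group; the propargylic methylene carbon C2; and the group that varies. From C2 the chain runs to C6, and a triple bond joins C6 to the terminal carbon C8. In both reactions C8-O5 forms and C2-N7 breaks, while N7 and O5 stay bonded to each other. Within the carbon chain, C6-C2 rises to a double bond, and C8-C6, a triple bond in the reactant, is a double bond in the product. The one change between the members is the remaining substituent on N7, an atom that loses a bond in this step. In the cyanomethyl member, N7 holds a methylene carbon that carries a cyano group. In the 2-furyl member, N7 is bonded directly to a carbon of a five-membered furan ring, next to the ring oxygen. Each product has a neutral N7 bearing the methyl group, the varied group and O5, and O5 is bonded to C8 of an allene unit whose terminal methylene is C2.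

Which barrier is the lower is said only for gaps over 1.0 kcal/mol; one set of geometries, from the gas phase, serves both media; electronic energy and the level B3LYP-D3(BJ)/def2-SVP apply to every barrier here; the zero of both barriers is the reactant at its lowest located minimum.

For the cyanomethyl member the barrier in the gas phase is 13.8 kcal/mol, for the 2-furyl member it is 10.8 kcal/mol; the 2-furyl member's is the lower by 3.0 kcal/mol.

In a conductor-like polarizable continuum model of acetonitrile, the cyanomethyl member has a barrier of 17.3 kcal/mol and the 2-furyl member one of 13.5 kcal/mol; the 2-furyl member's is the lower by 3.8 kcal/mol.

Between the gas phase and the conductor-like model of acetonitrile the two barriers move by +3.5 kcal/mol (the cyanomethyl member) and +2.7 kcal/mol (the 2-furyl member); the 2-furyl member's barrier less the cyanomethyl member's makes a gap of -3.0 kcal/mol before the change and of -3.8 kcal/mol after, a move of 0.8 kcal/mol.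

Over 46 counted pairs, made of 36 reactions of this class, the sizes of the moves have these medians: 2.7 kcal/mol for a barrier, 0.4 kcal/mol for a gap; for eight of ten gaps the move is 0.7 kcal/mol or less; 18 of the pairs have a gap that is called in the gas phase: in the conductor-like model of acetonitrile the order is kept in 14 of these, turned round in none and too close to call in 4; this pair is one of those counted.

Turning to a further pair of the class, the gap in the conductor-like model of acetonitrile is usually found within 0.7 kcal/mol of the gap in the gas phase; the barriers themselves move at least twice as far: 2.7 kcal/mol in the median against 0.4 kcal/mol; these numbers are on the change of medium alone, not on how true the continuum model is.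

Here the gap moves by 0.8 kcal/mol, which is beyond the allowance of 0.7 kcal/mol; and the order stands: the lower barrier is the 2-furyl member's in the gas phase and in the conductor-like model of acetonitrile.

How often such an estimate holds was counted on some computed cases of the class; for further cases it may hold less often.

The gas-phase barriers are better taken from ωB97M-V/def2-TZVP, which on the same geometries gives 22.5 kcal/mol for the cyanomethyl member and 21.1 kcal/mol for the 2-furyl member.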